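Which bonds change, and between which named atoms, in the reaction `[CH3:3][OH:8].N#Cc1ccc(C[CH:4]=[O:1])cc1>>[CH2:3]=[O:8].N#Cc1ccc(C[CH2:4][OH:1])cc1`? On the left, C3 is the carbon of methanol, `[CH3:3][OH:8]`. It carries three hydrogens, H3 among them, and the hydroxyl oxygen O8, and O8 in turn carries H8. C4 is the aldehyde carbon of `N#Cc1ccc(C[CH:4]=[O:1])cc1`. It carries one hydrogen, a methylene group and the doubly bonded oxygen O1. That methylene group is bonded to a six-membered benzene ring, and the cyano group stands on the ring carbon opposite. One methylene carbon therefore lies between C4 and the ring. All four molecules are drawn neutral, with no formal charge on any atom.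

As drawn, from left to right, this step is an uncatalysed transfer of two hydrogens from an alcohol to a carbonyl group.

The two hydrogens come from neighbouring atoms of methanol, one from its carbon and one from its oxygen. They also arrive at neighbouring atoms of the aldehyde group, with carbon going to carbon and oxygen going to oxygen. H3 passes from C3 to C4, and H8 passes from O8 to O1. Two bonds break, H3-C3 and O8-H8, and two bonds form, H3-C4 and H8-O1. C3-O8 rises to a double bond, and C4-O1 drops to a single bond. The cyano group, the benzene ring and the methylene group take part in none of these changes. New on the right are formaldehyde, `[CH2:3]=[O:8]`, whose C3 bears two hydrogens and a double bond to O8, and the alcohol `N#Cc1ccc(C[CH2:4][OH:1])cc1`, whose C4 now bears the former H3 and whose O1 bears the former H8.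

The geometries come from B3LYP-D3(BJ)/def2-SVP; the barriers, electronic energies in the gas phase, count from the separated molecules. This step's barrier reads 25.2 kcal/mol at B3LYP/def2-SVP and 19.7 kcal/mol at B3LYP-D3(BJ)/def2-SVP, a move by -5.5 kcal/mol. Its class, 51 steps computed alike, has a median of -5.2 kcal/mol for that change, with eight of ten from -6.9 kcal/mol to -4.1 kcal/mol: this step lies inside that span. Add the class's median to a barrier at B3LYP/def2-SVP: in eight of ten or more of these steps the sum lay within 1.7 kcal/mol of the barrier at B3LYP-D3(BJ)/def2-SVP; on a next step of the class allow for as much. For this step the sum is 20.0 kcal/mol and the barrier at B3LYP-D3(BJ)/def2-SVP 19.7 kcal/mol: 0.3 kcal/mol apart, within the allowance; with nothing added the two barriers lie 5.5 kcal/mol apart; this step is itself among the 51 steps counted. With the geometries unchanged, a better level, ωB97M-V/def2-TZVP, gives this step a barrier of 29.3 kcal/mol.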